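Reading this as someone who makes molecules, I start with what hangs on each reacting atom. The step as drawn is `C[CH:2]=[N+:6]=[N-:3].CS(=O)(=O)[C:4](C)=[CH2:9]>>CS(=O)(=O)[C@:4]1(C)[C@H:2](C)[N:6]=[N:3][CH2:9]1`. In the diazo compound, C2 carries a methyl group and one hydrogen and is joined to N6, which bears the formal plus charge; N3, at the end of the chain, bears the formal minus charge. In the alkene, C4 carries a methyl group and a methylsulfonyl group, while C9 is a plain methylene end. So one alkene carbon holds both substituents and the other holds none.

Two bonds form, C2-C4 and N3-C9. C2-N6 and C4-C9 each drop to a single bond. The product as drawn has a five-membered ring made of C2, N6, N3, C9 and C4, with no formal charges left on the nitrogens. As drawn, from left to right, this step is a 1,3-dipolar cycloaddition of a diazo compound to an alkene.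

Anyone planning this reaction wants a number for the barrier. How high is it, and how much does that number depend on the level chosen? How much energy does the whole step release? The saddle point and the minima on both sides were optimised at B3LYP-D3(BJ)/def2-SVP in the gas phase. For the numbers that come next, energies are given in electronic energy at B3LYP-D3(BJ)/def2-SVP in the gas phase and a barrier is counted from the separated molecules, unless something else is named. On those structures the calculation finds a barrier of 2.4 kcal/mol in electronic energy above the separated molecules at B3LYP-D3(BJ)/def2-SVP in the gas phase. For the step as a whole, it finds a reaction energy that comes to -36.7 kcal/mol in electronic energy between the separate, relaxed molecules of the two sides at B3LYP-D3(BJ)/def2-SVP in the gas phase.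

Every other level here is a single point on those same optimised structures. What happens to these two numbers at each one?

Start with B3LYP/def2-SVP. Here the step has a barrier of 12.4 kcal/mol in electronic energy above the separated molecules at B3LYP/def2-SVP//B3LYP-D3(BJ)/def2-SVP in the gas phase. Its overall energy is a reaction energy that comes to -26.4 kcal/mol in electronic energy between the separate, relaxed molecules of the two sides at B3LYP/def2-SVP//B3LYP-D3(BJ)/def2-SVP in the gas phase. In electronic energy in the gas phase, the change from B3LYP-D3(BJ)/def2-SVP to B3LYP/def2-SVP//B3LYP-D3(BJ)/def2-SVP raises the barrier, counted from the separated molecules, by 10.0 kcal/mol.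

Now take a different functional and a different basis set, PBE0-D3(BJ)/def2-TZVP. This single point brings a barrier of 6.5 kcal/mol in electronic energy above the separated molecules at PBE0-D3(BJ)/def2-TZVP//B3LYP-D3(BJ)/def2-SVP in the gas phase. Across the whole step there is a reaction energy that comes to -39.0 kcal/mol in electronic energy between the separate, relaxed molecules of the two sides at PBE0-D3(BJ)/def2-TZVP//B3LYP-D3(BJ)/def2-SVP in the gas phase. In electronic energy in the gas phase, the change from B3LYP-D3(BJ)/def2-SVP to PBE0-D3(BJ)/def2-TZVP//B3LYP-D3(BJ)/def2-SVP raises the barrier, counted from the separated molecules, by 4.1 kcal/mol.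

The next name on the same basis set is ωB97X-D/def2-TZVP. The calculation here arrives at a barrier of 12.0 kcal/mol in electronic energy above the separated molecules at ωB97X-D/def2-TZVP//B3LYP-D3(BJ)/def2-SVP in the gas phase. For the overall step there is a reaction energy that comes to -36.4 kcal/mol in electronic energy between the separate, relaxed molecules of the two sides at ωB97X-D/def2-TZVP//B3LYP-D3(BJ)/def2-SVP in the gas phase. In electronic energy in the gas phase, the change from B3LYP-D3(BJ)/def2-SVP to ωB97X-D/def2-TZVP//B3LYP-D3(BJ)/def2-SVP raises the barrier, counted from the separated molecules, by 9.6 kcal/mol.

That leaves M06-2X/6-31G(d), with its own basis set. On the same structures it yields a barrier of 5.2 kcal/mol in electronic energy above the separated molecules at M06-2X/6-31G(d)//B3LYP-D3(BJ)/def2-SVP in the gas phase. The step overall comes with a reaction energy that comes to -43.8 kcal/mol in electronic energy between the separate, relaxed molecules of the two sides at M06-2X/6-31G(d)//B3LYP-D3(BJ)/def2-SVP in the gas phase. In electronic energy in the gas phase, the change from B3LYP-D3(BJ)/def2-SVP to M06-2X/6-31G(d)//B3LYP-D3(BJ)/def2-SVP raises the barrier, counted from the separated molecules, by 2.8 kcal/mol.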